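`C[C:5](C)=[N+:6]=[N-:7].C[C:3]#[C:2]C1OCCO1`

We have two bonds to make, C5-C2 and N7-C3, and the whole step goes on the board: `C[C:5](C)=[N+:6]=[N-:7].C[C:3]#[C:2]C1OCCO1>>C[C:5]1(C)[N:6]=[N:7][C:3](C)=[C:2]1C1OCCO1`. Nothing drawn here breaks outright. C5-N6 drops to a single bond, and C2-C3 drops to a double bond. C3 carries a methyl group, C2 carries the ring with two oxygens, and C5 carries two methyl groups. The new ring has five atoms: C5, N6, N7, C3 and C2.

The step drawn here, read from left to right, is a 1,3-dipolar cycloaddition of a diazo compound to an alkyne.

Our questions are plain. How high is the saddle point above the complex of the two partners? When we say "the barrier", which energy do we mean, and from which level? How far does the number move when the kind of energy, the level or the medium changes?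

We fix our convention before we write any number: unless the sentence names something else, read every energy as electronic energy at ωB97M-V/def2-TZVP on geometries from B3LYP-D3(BJ)/def2-SVP in the gas phase and every barrier as measured from the complex of the two partners. We begin with the bare electronic energy, where the calculation gives a barrier of 16.8 kcal/mol in electronic energy above the complex of the two partners at ωB97M-V/def2-TZVP//B3LYP-D3(BJ)/def2-SVP in the gas phase.

Now we bring in the vibrations, one kind of energy at a time. With zero-point energy, the saddle point stands at a barrier of 17.0 kcal/mol in electronic energy with zero-point energy above the complex of the two partners at ωB97M-V/def2-TZVP//B3LYP-D3(BJ)/def2-SVP in the gas phase. Enthalpy gives a barrier of 15.8 kcal/mol in enthalpy above the complex of the two partners at ωB97M-V/def2-TZVP//B3LYP-D3(BJ)/def2-SVP in the gas phase. The next kind is free energy, and the harmonic treatment gives a barrier of 20.3 kcal/mol in free energy (harmonic, 1 atm) above the complex of the two partners at ωB97M-V/def2-TZVP//B3LYP-D3(BJ)/def2-SVP in the gas phase. Treating the low modes differently, we read a barrier of 18.9 kcal/mol in free energy (low modes after Grimme, 1 atm) above the complex of the two partners at ωB97M-V/def2-TZVP//B3LYP-D3(BJ)/def2-SVP in the gas phase.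

For dissolved species, the standard state of a free energy is the reference concentration at which each species is taken to be present. Is that choice visible in our number? Under that standard state, the harmonic treatment stands at a barrier of 20.3 kcal/mol in free energy (harmonic, 1 M) above the complex of the two partners at ωB97M-V/def2-TZVP//B3LYP-D3(BJ)/def2-SVP in the gas phase, and the low-mode treatment stands at a barrier of 18.9 kcal/mol in free energy (low modes after Grimme, 1 M) above the complex of the two partners at ωB97M-V/def2-TZVP//B3LYP-D3(BJ)/def2-SVP in the gas phase.

Next we keep the geometries and exchange only the method. With the saddle point and the minima on both sides kept as optimised at B3LYP-D3(BJ)/def2-SVP, the barrier in electronic energy above the complex of the two partners in the gas phase comes to 15.6 kcal/mol at B3LYP-D3(BJ)/def2-SVP, 17.8 kcal/mol at B3LYP/6-31G(d), 14.4 kcal/mol at B3LYP-D3(BJ)/6-31G(d), 18.0 kcal/mol at ωB97X-D/def2-SVP and 16.8 kcal/mol at ωB97M-V/def2-TZVP. Each of those levels can also be read against the level of the geometries themselves. Taking them in turn, from B3LYP-D3(BJ)/def2-SVP to B3LYP/6-31G(d)//B3LYP-D3(BJ)/def2-SVP the barrier, counted from the complex of the two partners, rises by 2.2 kcal/mol; both barriers are in electronic energy in the gas phase. Next, from B3LYP-D3(BJ)/def2-SVP to B3LYP-D3(BJ)/6-31G(d)//B3LYP-D3(BJ)/def2-SVP the barrier, counted from the complex of the two partners, falls by 1.2 kcal/mol; both barriers are in electronic energy in the gas phase. Then from B3LYP-D3(BJ)/def2-SVP to ωB97X-D/def2-SVP//B3LYP-D3(BJ)/def2-SVP the barrier, counted from the complex of the two partners, rises by 2.4 kcal/mol; both barriers are in electronic energy in the gas phase.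

Last come the continuum models, back on the bare electronic energy. We take the two models of one medium, then those of the other. At B3LYP-D3(BJ)/def2-SVP, in electronic energy, a conductor-like polarizable continuum model of acetonitrile in place of the gas phase moves the barrier, counted from the complex of the two partners, by 0.9 kcal/mol: the two values count as about the same. At B3LYP-D3(BJ)/def2-SVP, in electronic energy, the SMD (solvation model based on density) continuum model of acetonitrile in place of the gas phase raises the barrier, counted from the complex of the two partners, by 1.2 kcal/mol. Then the other medium: at B3LYP-D3(BJ)/def2-SVP, in electronic energy, a conductor-like polarizable continuum model of toluene in place of the gas phase moves the barrier, counted from the complex of the two partners, by 0.5 kcal/mol: the two values count as about the same. Its second model completes the set: at B3LYP-D3(BJ)/def2-SVP, in electronic energy, the SMD (solvation model based on density) continuum model of toluene in place of the gas phase moves the barrier, counted from the complex of the two partners, by 0.7 kcal/mol: the two values count as about the same.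

Now we follow the path to its end, where the new ring stands closed. Our step has a reaction energy that comes to -57.0 kcal/mol in electronic energy between the minima at the two ends of the path at ωB97M-V/def2-TZVP//B3LYP-D3(BJ)/def2-SVP in the gas phase. The same minima show a reaction energy that comes to -51.2 kcal/mol in electronic energy between the minima at the two ends of the path at B3LYP-D3(BJ)/def2-SVP in the gas phase.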